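Start with the drawing, and with what sits on the reacting atoms. Partner A is `[CH:3]#[C:7]c1ccc(C(F)(F)F)cc1`, which bears C3 and C7, and partner B is `C[S:6][OH:4]`, which bears H4, O4 and S6. In partner A, C3 is the end of the alkyne and carries one hydrogen, while C7 carries a benzene ring, and that ring has a trifluoromethyl group at the position opposite C7. In partner B, S6 carries a methyl group and O4, and O4 carries H4.

Here is the whole step: `FC(F)(F)c1ccc([C:7]#[CH:3])cc1.C[S:6][OH:4]>>C[S@@:6]([C:7](c1ccc(C(F)(F)F)cc1)=[CH2:3])=[O:4]`. The step drawn here, read from left to right, is a syn addition of a sulfenic acid to an alkyne over five centres, giving the vinyl sulfoxide.

What has to change? Two bonds form, C3-H4 and C7-S6, and O4-H4 breaks. You can see that H4 ends up on C3, the carbon that already bears a hydrogen, and S6 ends up on C7, the carbon that bears the ring. C3-C7 is drawn triple on the left and double on the right, and O4-S6 is drawn single on the left and double on the right. That leaves you with some open questions. How far has each bond come at the saddle point? Does H4 leave O4 and arrive at C3 in concert? Which partner gives electrons? And how high is the barrier?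

Take the geometry now. The saddle point has 1.46 Å for C3-H4 and 2.39 Å for C7-S6 and 1.15 Å for O4-H4 at the transition state. Hold those distances beside the ends of the path: an O4-H4 distance of 0.97 Å at the reactant end of the path, a C3-H4 distance of 1.09 Å at the product end of the path and a C7-S6 distance of 1.84 Å.

How far has each bond come? The bond orders are of Wiberg's kind, in the IAO basis and the charges are IAO charges, at B3LYP-D3(BJ)/def2-SVP. C3-H4 stands at 37% of its change in bond order at the transition state, C7-S6 stands at 43% of its change in bond order and O4-H4 stands at 38% of its change in bond order. The three forming and breaking bonds have made 39% of their change in bond order on average, and the saddle point is early. What about the two new bonds, taken by their orders? The bond order of C3-H4 at the transition state, 0.35, and that of C7-S6, 0.36, are about the same.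

Now follow H4 on its way across. At the transition state, O4-H4 and C3-H4 are about equally far along, and along the path O4-H4 and C3-H4 change together. Is there any halt along the way? Along the path the bonds change in one stage. The saddle point has a single imaginary frequency of 808i cm-1. And what moves in that mode? C3-H4 makes up 56% of the stretching of the three forming and breaking bonds in the imaginary mode, O4-H4 makes up 43% of the stretching of the three forming and breaking bonds in the imaginary mode and C7-S6 makes up 1% of the stretching of the three forming and breaking bonds in the imaginary mode.

Which partner gives electrons, then? Partner B has given up 0.18 e of charge at the transition state, and partner A has taken up 0.18 e of charge at the transition state. Look at sulfur: S6 carries 0.32 e on S6 at the reactant end of the path and 0.62 e on S6 at the transition state. Next look at the carbon receiving H4, which carries -0.21 e on C3 at the reactant end of the path and -0.34 e on C3 at the transition state.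

How high is the barrier? Unless something else is named, an energy here is an electronic energy at ωB97M-V/def2-TZVP on geometries from B3LYP-D3(BJ)/def2-SVP in the gas phase and a barrier is counted from the complex of the two partners. In the calculation, level after level on the same structures (the saddle point and the minima on both sides, from B3LYP-D3(BJ)/def2-SVP), the barrier in electronic energy above the complex of the two partners in the gas phase reads 15.3 kcal/mol at B3LYP-D3(BJ)/def2-SVP, 22.3 kcal/mol at M06-2X/6-311+G(d,p), 19.8 kcal/mol at M06-2X/6-31G(d), 11.6 kcal/mol at PBE0-D3(BJ)/def2-TZVP and 19.1 kcal/mol at ωB97M-V/def2-TZVP.

Where does the step end? The calculation gives a -24.5 kcal/mol reaction energy at ωB97M-V/def2-TZVP//B3LYP-D3(BJ)/def2-SVP in the gas phase, in electronic energy, between the minima at the two ends of the path.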